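What is the barrier of the step `CCC(=O)[C@@:5](C(C)C)([C:7](=[O:1])[O-:6])[N+:2](=O)[O-]>>CCC(=O)[C:5](C(C)C)=[N+:2]([O-])[O-].[C:7](=[O:1])=[O:6]`, how long is the bond that breaks at its transition state, and where on the path does that transition state stand? The forecaster could see the structures, the bonds that change, the level and the medium, and it could see no number of the calculation.

The step drawn here, read from left to right, is a loss of carbon dioxide from a nitroacetate anion.

As drawn, C5 carries four groups: a carbonyl group with its ethyl chain, an isopropyl group, the nitro group on N2 and the carboxylate carbon C7 with O1 and O6. C7-C5 breaks, C7 leaves with both its oxygens as carbon dioxide, O6-C7 and C5-N2 rise to double bonds, and the double bond from N2 to oxygen drops to a single bond. The negative charge stands on O6 on the left and on the oxygens of N2 on the right.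

The forecaster reasoned that the nitro group would take up the electron pair left on C5 as the bond stretched. It expected the carbonyl group on C5 to share that charge as well. The forecaster argued that C5 should flatten as the carboxylate carbon left and that this should push the barrier down further. It thought that moving the charge from a compact carboxylate onto a diffuse nitro end would cost some solvation energy, which should work against the other two effects. The forecaster inferred one figure for the barrier from these arguments. The forecaster inferred one figure for the stretched C7-C5 distance at the transition state as well. The forecaster reasoned that a strongly stabilized product should keep that transition state from being late, and it pictured a central saddle point.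

Now to the calculation. Unless something else is named, an energy here is an electronic energy at ωB97M-V/def2-TZVP on geometries from B3LYP-D3(BJ)/ma-def2-SVP (with p functions on hydrogen) in a conductor-like polarizable continuum model of water and a barrier is counted from the minimum at the reactant end of the path; the geometries were optimised in that medium too. The saddle point of this step has a single imaginary frequency of 350i cm-1, and the path has a single stage. The calculation treats the s-trans form of the transition state, with the oxygen of the carbonyl group on the side of its bond to C5 away from the forming double bond C5-N2.

The step carries a barrier that comes to 10.8 kcal/mol in electronic energy above the minimum at the reactant end of the path at ωB97M-V/def2-TZVP//B3LYP-D3(BJ)/ma-def2-SVP (with p functions on hydrogen) in a conductor-like polarizable continuum model of water. The blind forecast of 17.0 kcal/mol for the barrier in electronic energy above the minimum at the reactant end of the path at ωB97M-V/def2-TZVP//B3LYP-D3(BJ)/ma-def2-SVP (with p functions on hydrogen) in a conductor-like polarizable continuum model of water was 6.2 kcal/mol too high. The balance of the whole step is a reaction energy of -0.4 kcal/mol in electronic energy between the minima at the two ends of the path at ωB97M-V/def2-TZVP//B3LYP-D3(BJ)/ma-def2-SVP (with p functions on hydrogen) in a conductor-like polarizable continuum model of water.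

For the bond that breaks, the optimised structure has a C7-C5 distance of 1.61 Å at the reactant end of the path and a C7-C5 distance of 2.08 Å at the transition state. The forecast of 2.08 Å for C7-C5 was exactly right, which counts as a hit.

By bond order is meant the Wiberg bond order in the IAO basis, by charge the IAO charge, at B3LYP-D3(BJ)/ma-def2-SVP (with p functions on hydrogen). The bond that breaks shows a bond order of 0.36 for C7-C5 at the transition state. The carbon-oxygen bonds of the departing group show a bond order of 1.72 for O6-C7 and a bond order of 1.72 for C7-O1, and the bond from C5 to N2 has a bond order of 1.06 for C5-N2. Next come the two carbons of the breaking bond, each at both points of the path. The departing end shows a charge of 0.52 e on C7 at the reactant end of the path and a charge of 0.59 e on C7 at the transition state. The end that stays shows a charge of -0.04 e on C5 at the reactant end of the path and a charge of -0.11 e on C5 at the transition state.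

C7-C5 stands at 56% of its change in bond order. Turning to its place on the path, the blind forecast that the transition state would be central holds: the saddle point is central.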